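`C[N+:8]([C-:3](c1c(F)c(F)c(F)c(F)c1F)[CH:7]=[CH2:6])=[CH2:2]>>C[N:8]1[C:3](c2c(F)c(F)c(F)c(F)c2F)=[CH:7][CH2:6][CH2:2]1`

`C[Si](C)(C)[C-:3]([CH:7]=[CH2:6])[N+:8](C)=[CH2:2]>>C[Si](C)(C)[C:3]1=[CH:7][CH2:6][CH2:2][N:8]1C`

The two reactions drawn here belong to one class: read from left to right, each is a 1,5-electrocyclisation of a C-vinyl azomethine ylide.

The single change between the two structures is the group on C3: a pentafluorophenyl ring in the pentafluorophenyl member, and a silicon atom carrying three methyl groups in the trimethylsilyl member. The rest of the two starting molecules is drawn alike. Each is an open chain of five atoms, running C2, N8, C3, C7, C6. N8 carries a methyl group and a formal plus charge, and it has a double bond to the methylene carbon C2. C3 carries a formal minus charge and is bonded to N8 and C7. C7 has a double bond to the methylene carbon C6, and these two carbons make up the vinyl group.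

In both reactions one new bond forms, C2-C6, between the two ends of the chain, and no bond breaks. In the same step N8-C2 drops to a single bond, C7-C6 drops to a single bond, and C3-C7 rises to a double bond.

The changed group stands on the middle atom of the chain. C3 is no end of the new bond, but it is one end of the bond that rises to a double bond, and its bond to the group is drawn alike on both sides.

Each product is a neutral five-membered ring of one nitrogen and four carbons, with a methyl group on the nitrogen and one ring double bond.

No lower barrier is named where the two lie within 1.0 kcal/mol; for either member a barrier is the height above the reactant at its lowest located minimum; one set of geometries, from the gas phase, serves both media; the barriers are given in electronic energy, all of them at B3LYP-D3(BJ)/def2-SVP.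

For the pentafluorophenyl member the barrier in the gas phase is 12.3 kcal/mol, for the trimethylsilyl member it is 9.2 kcal/mol: the trimethylsilyl member has the lower barrier, by 3.1 kcal/mol.

The pentafluorophenyl member comes to a barrier of 13.0 kcal/mol in a conductor-like polarizable continuum model of acetonitrile, the trimethylsilyl member to one of 9.9 kcal/mol; the trimethylsilyl member's is the lower by 3.1 kcal/mol.

Going from the gas phase to the conductor-like model of acetonitrile, the barrier of the pentafluorophenyl member moves by +0.7 kcal/mol, that of the trimethylsilyl member by +0.7 kcal/mol; the gap, the trimethylsilyl member's barrier less the pentafluorophenyl member's, stays at -3.1 kcal/mol: unchanged to the tenth.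

Among 141 counted pairs that 99 reactions of the class form, the same change of medium moves a barrier by 0.3 kcal/mol in the median and a pair's gap by 0.3 kcal/mol, sizes without sign; eight of ten gaps move by 0.9 kcal/mol or less; 72 of the pairs have a gap that is called in the gas phase: in the conductor-like model of acetonitrile the order is kept in 54 of these, turned round in none and too close to call in 18; the count takes in this pair too.

For a further pair of this class, carry the gap over from the gas phase to the conductor-like model of acetonitrile unchanged and allow 0.9 kcal/mol, which covers eight cases of ten; a barrier's own median move, 0.3 kcal/mol, does not exceed a gap's 0.3 kcal/mol; these numbers are on the change of medium alone, not on how true the continuum model is.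

This pair's gap moves by 0.0 kcal/mol, within the allowance of 0.9 kcal/mol; and the order stands: the lower barrier is the trimethylsilyl member's in the gas phase and in the conductor-like model of acetonitrile.

How often such an estimate holds was counted on some computed cases of the class; for further cases it may hold less often.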